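`COc1ccc(/[N:5]=[CH:9]/[CH:8]=[C:1](/C)[CH3:4])cc1>>COc1ccc([NH:5]/[CH:9]=[CH:8]\[C:1](C)=[CH2:4])cc1`

`C/[C:1]([CH3:4])=[CH:8]/[CH:9]=[N:5]/c1ccc([N+](=O)[O-])cc1>>C[C:1](=[CH2:4])/[CH:8]=[CH:9]\[NH:5]c1ccc([N+](=O)[O-])cc1`

As drawn, from left to right, either reaction is a [1,5] sigmatropic shift of hydrogen from a methyl group, cis to the imine carbon and facing the lone pair of nitrogen, to the nitrogen of a 1-azadiene, giving a dienamine.

What stays the same in both: the chain from N5 through C9 and C8 to C1, with N5 double-bonded to C9, C8 double-bonded to C1, and two methyl groups on C1. One of those methyl groups is the reacting one: its carbon is C4, and H4 is the hydrogen it gives up. Each starting molecule is an imine whose carbon end C9 carries the alkene unit. Bond changes, once for both: the H4-C4 bond breaks and the H4-N5 bond forms. In the same step, C4-C1 rises to a double bond, C8-C9 rises to a double bond, C1-C8 drops to a single bond and C9-N5 drops to a single bond. The other methyl group on C1 stays a spectator.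

What differs is the group on N5. The 4-methoxyphenyl member has a 4-methoxyphenyl ring there, the 4-nitrophenyl member a 4-nitrophenyl ring. Either way the changed group is bonded directly to N5, an atom that gains a bond, and the methoxy or nitro group itself sits on the ring carbon opposite the one bonded to N5. Products: in each member a dienamine, with N5 now carrying the former H4, its ring and C9, a C8-C9 double bond with N5 and C1 cis across it, and a methylene end at C4 on C1.

The barriers are given in electronic energy, in the gas phase; the zero of both barriers is the reactant at its lowest located minimum; two barriers that lie 1.0 kcal/mol or less apart count as too close to call; the geometries come from B3LYP-D3(BJ)/def2-SVP for both levels.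

The 4-methoxyphenyl member's barrier stands at 25.8 kcal/mol and the 4-nitrophenyl member's at 24.7 kcal/mol at B3LYP-D3(BJ)/def2-SVP; the gap is 1.1 kcal/mol, and the lower barrier is the 4-nitrophenyl member's.

The 4-methoxyphenyl member comes to a barrier of 28.9 kcal/mol at ωB97M-V/def2-TZVP, the 4-nitrophenyl member to one of 28.8 kcal/mol; at 0.1 kcal/mol apart the two are too close to call.

The barriers move by +3.1 kcal/mol for the 4-methoxyphenyl member and by +4.1 kcal/mol for the 4-nitrophenyl member between B3LYP-D3(BJ)/def2-SVP and ωB97M-V/def2-TZVP; taken as the 4-nitrophenyl member's barrier less the 4-methoxyphenyl member's, the gap is -1.1 kcal/mol at B3LYP-D3(BJ)/def2-SVP and -0.1 kcal/mol at ωB97M-V/def2-TZVP, a move of 1.0 kcal/mol.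

For the 59 pairs counted in this class, which 47 reactions make up, 3.9 kcal/mol is the median size of a barrier's move and 0.3 kcal/mol that of a gap's; eight of ten gaps move by 0.8 kcal/mol or less; of the 44 pairs whose gap is called at B3LYP-D3(BJ)/def2-SVP, the order at ωB97M-V/def2-TZVP is the same in 39, the reverse in none and too close to call in 5; this pair is among those counted.

If a further pair of this class is in question, take the gap at B3LYP-D3(BJ)/def2-SVP as the estimate of the gap at ωB97M-V/def2-TZVP, usually to within 0.8 kcal/mol; a barrier by itself moves by 3.9 kcal/mol in the median, at least twice as far as a gap (0.3 kcal/mol); what is counted is what the change of level does to a pair's gap, not the error of either level.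

For this pair the gap's move is 1.0 kcal/mol: beyond the 0.8 kcal/mol that covers eight cases of ten; the pair's order, called at B3LYP-D3(BJ)/def2-SVP, comes too close to call at ωB97M-V/def2-TZVP.

How often such an estimate holds was counted on some computed cases of the class; for further cases it may hold less often.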